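`C=CC[N+:2](=[CH2:3])[O-:5].COC(=O)O[CH:4]=[CH2:8]`

Bonds to make and break, by label: C3-C4 and O5-C8 are made and nothing is broken outright in `C=CC[N+:2](=[CH2:3])[O-:5].COC(=O)O[CH:4]=[CH2:8]>>C=CC[N:2]1[CH2:3][C@@H:4](OC(=O)OC)[CH2:8][O:5]1`. The step drawn here, read from left to right, is a 1,3-dipolar cycloaddition of a nitrone to an alkene.

The nitrone is `C=CC[N+:2](=[CH2:3])[O-:5]`. N2 carries the formal positive charge and three substituents: an allyl group, a double bond to the methylene carbon C3, and O5, which carries the formal negative charge. The reacting stretch is the three-atom row C3, N2, O5, with C3 and O5 as its ends. The allyl double bond stands unchanged on both sides of the arrow, so it is a spectator here.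

The alkene is `COC(=O)O[CH:4]=[CH2:8]`, a vinyl carbonate. C4 is the substituted end, with one hydrogen and the oxygen of the methyl carbonate group. C8 is the bare methylene end, with two hydrogens. The carbonate group also stands unchanged on both sides.

The pairing as drawn: C3 bonds to C4, the carbon with the carbonate oxygen, and O5 bonds to C8, the methylene end. Two bonds form, C3-C4 and O5-C8. C3-N2 drops to a single bond, and C4-C8 drops to a single bond. N2-O5 is drawn as a single bond on both sides. At the saddle point the reacting atoms form a ring of five atoms, and the shape is exo.

New in the product `C=CC[N:2]1[CH2:3][C@@H:4](OC(=O)OC)[CH2:8][O:5]1` is a saturated five-membered ring of N2, C3, C4, C8 and O5. N2 and O5 have lost their formal charges, N2 keeps its allyl group, and C4 is a stereocentre bearing the carbonate oxygen.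

The geometries come from B3LYP-D3(BJ)/def2-SVP; the barriers, electronic energies in the gas phase, count from the separated molecules. -7.3 kcal/mol: by so much this step's barrier moves from B3LYP/def2-SVP, 15.7 kcal/mol, to B3LYP-D3(BJ)/def2-SVP, 8.4 kcal/mol. Eight of ten of the 299 steps of its class computed alike show a move between -10.1 kcal/mol and -7.3 kcal/mol, with a median of -8.6 kcal/mol: this step lies at the upper edge of that span. What to allow for on a next step of this class computed alike: 1.5 kcal/mol around the barrier at B3LYP/def2-SVP with the class's median added, as in eight of ten or more of these steps. On this step itself 15.7 kcal/mol with the median added gives 7.1 kcal/mol, 1.3 kcal/mol from the 8.4 kcal/mol at B3LYP-D3(BJ)/def2-SVP: within that allowance.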